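How high is the barrier of this step, and what does its transition state look like: `CCC[C:1]#[N+:3][S-:9].c1cc([CH:5]=[CH2:8])cs1>>CCC[C:1]1=[N:3][S:9][C@H:5](c2ccsc2)[CH2:8]1`?

The forecaster's first thought on seeing these structures was that a nitrile sulfide should be a high-energy, weakly bound dipole, and that its barrier should be low. The step drawn here, read from left to right, is a 1,3-dipolar cycloaddition of a nitrile sulfide to an alkene. Partner A is `CCC[C:1]#[N+:3][S-:9]`, which bears C1, N3 and S9, and partner B is `[CH2:8]=[CH:5]c1ccsc1`, which bears C5 and C8. Look at the drawing with me for a moment. Partner A is drawn with a positive nitrogen and a negative sulfur, and C1 carries the propyl chain. N3 stands between C1 and S9, and S9 is the terminal sulfur. In partner B, C5 carries the thiophene ring and C8 is the methylene end of the vinyl group. Two bonds form, C1-C8 and S9-C5, the triple bond C1-N3 drops to a double bond, and the double bond C8-C5 drops to a single bond. The product as drawn is a five-membered ring that holds sulfur and nitrogen, with the thiophene ring on the carbon next to sulfur.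

The forecaster reasoned that the unsubstituted methylene end should take up C1 readily, since the thiophene ring could then delocalize the electron deficiency left at C5. It argued that sulfur is a large atom with a long equilibrium bond, and that S9-C5 should therefore stand much longer than C1-C8 at the transition state. The forecaster pictured a dipole still nearly linear and an alkene only slightly pyramidalized, and it concluded that the transition state would be early.

Now for the calculation, and let us take the geometry ahead of any energy. The search ends at a saddle point with a single imaginary frequency of 332i cm-1. Along the path the bonds change in one stage. Take the carbon-carbon contact: the optimised structure has C1-C8 at 2.19 Å at the transition state. The forecast of 2.20 Å for C1-C8 is 0.01 Å longer than the calculated value and counts as a hit. At the sulfur end the calculation places S9-C5 at 2.92 Å, and the forecast of 2.65 Å for S9-C5 is 0.27 Å shorter than the calculated value. For scale, the finished ring has C1-C8 at 1.52 Å at the product end of the path and S9-C5 at 1.88 Å. Of the stretching of the two forming bonds in the imaginary mode, C1-C8 makes up 84%.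

Now we can ask about the electrons. The charges are IAO charges and the bond orders are of Wiberg's kind, in the IAO basis, at B3LYP-D3(BJ)/def2-SVP. Sulfur goes with a charge of -0.16 e on S9 at the reactant end of the path and a charge of -0.03 e on S9 at the transition state. Its partner terminus shows a charge of 0.13 e on C1 at the reactant end of the path and a charge of 0.11 e on C1 at the transition state. The new contacts carry a bond order of 0.30 for C1-C8 and a bond order of 0.20 for S9-C5. The old multiple bonds stand at a bond order of 2.18 for C1-N3 and a bond order of 1.60 for C8-C5. C1-C8 has covered 30% of the way to its product bond order, and S9-C5 has covered 21% of the way to its product bond order. On average the two forming bonds stand at 26% of their change in bond order, and the calculation adds a synchronicity of 0.82 at the transition state. The blind forecast that the transition state would be early holds: the transition state is early.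

As for the frontier orbitals, the gap from the HOMO of partner B to the LUMO of partner A at B3LYP-D3(BJ)/def2-SVP, 5.9 eV, is larger than the gap from the HOMO of partner A to the LUMO of partner B at B3LYP-D3(BJ)/def2-SVP, 4.8 eV.

That leaves your first question, the energy. On this side, barriers are counted from the complex of the two partners; unless something else is named they are given in electronic energy, in the gas phase, at PBE0-D3(BJ)/def2-TZVP//B3LYP-D3(BJ)/def2-SVP. The ring closure as a whole carries a reaction energy of -39.7 kcal/mol in electronic energy between the minima at the two ends of the path at PBE0-D3(BJ)/def2-TZVP//B3LYP-D3(BJ)/def2-SVP in the gas phase. For the climb to the saddle point, the calculation arrives at a barrier in electronic energy above the complex of the two partners at PBE0-D3(BJ)/def2-TZVP//B3LYP-D3(BJ)/def2-SVP in the gas phase that comes to 13.9 kcal/mol. The blind forecast of 12.0 kcal/mol for the barrier in electronic energy above the complex of the two partners at PBE0-D3(BJ)/def2-TZVP//B3LYP-D3(BJ)/def2-SVP in the gas phase lies 1.9 kcal/mol under the calculated value and counts as a hit.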